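In `CC(C)/[CH:6]=[N+:5](/C)[CH2-:9].C[C:8]#[C:2]Br>>CC(C)[C@H:6]1[N:5](C)[CH2:9][C:8](C)=[C:2]1Br`, the ylide carries an isopropyl group and one hydrogen on C6 and a methyl group on N5, while C9 is a bare methylene end. N5 bears the formal positive charge and C9 the formal negative charge; C6 is joined to N5 by a double bond and C9 is joined to N5 by a single bond. In the alkyne, C8 bears a methyl group and C2 a bromine atom, and these two carbons share a triple bond. As drawn, from left to right, this step is a 1,3-dipolar cycloaddition of an azomethine ylide to an alkyne.

Two bonds form, C6-C2 and C9-C8. C6-C2 links the carbon with the isopropyl group to the carbon with the bromine atom, and C9-C8 links the methylene end to the carbon with the methyl group. C6 and C9 stay connected through N5, so a ring closes. The ring of the drawn product has five members, with nitrogen as its only heteroatom. In that product, C6 is a stereocentre bearing the isopropyl group, and C2 and C8 share a double bond, with the bromine atom still on C2 and the methyl group still on C8. C6-N5 drops to a single bond. N5 keeps its methyl group and carries no formal charge in the drawn product, and C9 is a ring methylene group.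

What follows is electronic energy at B3LYP-D3(BJ)/def2-SVP in the gas phase, with each barrier counted from the complex of the two partners, wherever nothing else is named. Charges are IAO charges and bond orders are Wiberg bond orders in the IAO basis. Along the path, the pairs of atoms to watch are C6 with C2 and C9 with C8. The point at 1% of the stretch of the path in which the bonds change has an electronic energy at B3LYP-D3(BJ)/def2-SVP in the gas phase of 2.9 kcal/mol above the complex of the two partners, with 2.86 Å for C6-C2 (bond order 0.06), 2.92 Å for C9-C8 (0.06). How high is the barrier? The calculation gives a 4.5 kcal/mol barrier above the complex of the two partners, in electronic energy at B3LYP-D3(BJ)/def2-SVP in the gas phase, and beside it stands a 6.3 kcal/mol barrier above the complex of the two partners, in electronic energy at ωB97M-V/def2-TZVP//B3LYP-D3(BJ)/def2-SVP in the gas phase. Where does the transition state lie? The transition state comes at 24% of the stretch of the path in which the bonds change. How far have the bond changes come there? Judged by how far the bond changes have come at the transition state, 16% on average (under 40% early, over 60% late), the transition state is early; the per cent of the stretch says where it lies on the way, which is another measure. The path runs in one stage.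

Attention returns to C6, C2, C9 and C8, the atoms whose new bonds close the ring. The point at 98% of the stretch of the path in which the bonds change has an electronic energy at B3LYP-D3(BJ)/def2-SVP in the gas phase of 60.9 kcal/mol below the complex of the two partners, with 1.62 Å for C6-C2 (bond order 0.94), 1.64 Å for C9-C8 (0.92). The path goes on beyond the point at 98% of that stretch: the energy there is still 21.2 kcal/mol above the minimum at the product end of the path. The step has a reaction energy of -82.1 kcal/mol between the minima at the two ends of the path, in electronic energy at B3LYP-D3(BJ)/def2-SVP in the gas phase.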